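In `C/[CH:5]=[CH:9]/[CH2:3][CH2:7]/[CH:8]=[CH:6]/c1cccnc1` six carbon atoms run in a chain from C5 through C9, C3, C7 and C8 to C6. C5 bears a methyl group and C6 bears a pyridyl ring, while C3 and C7 are the two methylene carbons in the middle. C5-C9 and C8-C6 are drawn as double bonds, each with its substituents on opposite sides. In the product `C[C@@H:5]([CH:9]=[CH2:3])[C@H:6](c1cccnc1)[CH:8]=[CH2:7]` the bond C5-C6 is new, and C3-C7 is lost. C9-C3 and C7-C8 each rise to a double bond. C5-C9 and C8-C6 each drop to a single bond. The two ends of the chain are joined, so C5 and C6 become neighbouring stereocentres and C3 and C7 end as the outer carbons of two vinyl groups. At the transition state the reacting atoms form a ring of six atoms in the boat shape.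

From the structures alone, the forecaster reasoned that a boat would cost more than a chair because of eclipsing along the forming and breaking bonds and repulsion between the two allyl fragments. The pyridyl ring was expected to help by stabilising radical or charge character developing at C6, and the methyl group was expected to help in a smaller way. The forecaster thought that having to accommodate both substituents in the boat would offset part of that help. For the reaction energy, the forecaster argued that two internal double bonds would be traded for two terminal ones and that conjugation with the ring would be given up, so the product should lie above the reactant.

A convention is needed for the energies: what follows is electronic energy at ωB97M-V/def2-TZVP on geometries from B3LYP-D3(BJ)/def2-SVP in the gas phase wherever nothing else is named, with each barrier counted from the reactant at its lowest located minimum. For this saddle point the calculation gives a 47.7 kcal/mol barrier in electronic energy above the reactant at its lowest located minimum at ωB97M-V/def2-TZVP//B3LYP-D3(BJ)/def2-SVP in the gas phase. The blind forecast of 36.0 kcal/mol for the barrier in electronic energy above the reactant at its lowest located minimum at ωB97M-V/def2-TZVP//B3LYP-D3(BJ)/def2-SVP in the gas phase was 11.7 kcal/mol too low. Between the two minima lies a reaction energy in electronic energy between the separate, relaxed molecules of the two sides at ωB97M-V/def2-TZVP//B3LYP-D3(BJ)/def2-SVP in the gas phase that comes to 5.0 kcal/mol. On that quantity, the blind forecast of 8.0 kcal/mol for the reaction energy in electronic energy between the separate, relaxed molecules of the two sides at ωB97M-V/def2-TZVP//B3LYP-D3(BJ)/def2-SVP in the gas phase was 3.0 kcal/mol too high.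

The same saddle point carries other numbers when only the level is exchanged: on the geometries optimised at B3LYP-D3(BJ)/def2-SVP, the saddle point's and those of the minima on both sides, the barrier in electronic energy above the reactant at its lowest located minimum in the gas phase comes to 39.7 kcal/mol at B3LYP-D3(BJ)/def2-SVP, 38.7 kcal/mol at B3LYP-D3(BJ)/def2-TZVP, 43.0 kcal/mol at PBE0-D3(BJ)/def2-TZVP, 48.8 kcal/mol at ωB97X-D/def2-SVP and 47.7 kcal/mol at ωB97M-V/def2-TZVP. Against the level of the geometry itself, in electronic energy in the gas phase, the change from B3LYP-D3(BJ)/def2-SVP to PBE0-D3(BJ)/def2-TZVP//B3LYP-D3(BJ)/def2-SVP raises the barrier, counted from the reactant at its lowest located minimum, by 3.3 kcal/mol. Likewise, in electronic energy in the gas phase, the change from B3LYP-D3(BJ)/def2-SVP to ωB97X-D/def2-SVP//B3LYP-D3(BJ)/def2-SVP raises the barrier, counted from the reactant at its lowest located minimum, by 9.1 kcal/mol. The medium comes last. For acetonitrile, going from the gas phase to a conductor-like polarizable continuum model of acetonitrile at B3LYP-D3(BJ)/def2-SVP, in electronic energy, moves the barrier, counted from the reactant at its lowest located minimum, by 0.1 kcal/mol, which counts as about the same, whereas going from the gas phase to the SMD (solvation model based on density) continuum model of acetonitrile at B3LYP-D3(BJ)/def2-SVP, in electronic energy, raises the barrier, counted from the reactant at its lowest located minimum, by 1.3 kcal/mol. For toluene, going from the gas phase to a conductor-like polarizable continuum model of toluene at B3LYP-D3(BJ)/def2-SVP, in electronic energy, moves the barrier, counted from the reactant at its lowest located minimum, by 0.1 kcal/mol, which counts as about the same, and going from the gas phase to the SMD (solvation model based on density) continuum model of toluene at B3LYP-D3(BJ)/def2-SVP, in electronic energy, raises the barrier, counted from the reactant at its lowest located minimum, by 1.6 kcal/mol.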